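Start with the drawing: `C/[C:5](=[N:9]\C1CC1)[N-:4][N+:3]#[C:1]c1cc(F)cc(F)c1>>C[c:5]1[n:9](C2CC2)[c:1](-c2cc(F)cc(F)c2)[n:3][n:4]1`. C1 carries a phenyl ring with two fluorines, C5 carries a methyl group, and N9 carries a cyclopropyl group. In the open chain, C1 is triple-bonded to N3, N3 is bonded to N4, N4 is bonded to C5, and C5 is double-bonded to N9. N3 bears a formal plus charge and N4 a formal minus charge. The product drawing holds a five-membered ring with three nitrogens and two carbons, and the two substituted carbons flank the nitrogen with the cyclopropyl group.

The step drawn here, read from left to right, is a ring closure of an N-imidoyl nitrile imine to a 4H-1,2,4-triazole.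

One new bond is drawn, C1-N9, and no bond is marked as breaking. The rest of the change lies in how the bonds of the chain are redrawn. So the questions for a chemist are plain ones. How close are the two ends when the top of the climb is reached? How much of the new bond exists there? What has happened meanwhile to the bonds along the chain? What charge does each end of the new bond carry?

Bond orders are Wiberg bond orders in the IAO basis and charges are IAO charges, at B3LYP-D3(BJ)/def2-SVP. The optimised saddle point has C1-N9 at 2.44 Å at the transition state and a bond order of 0.20 for C1-N9. C1-N9 stands at 14% of its change in bond order. Along the chain, the same structure has a bond order of 1.14 for N4-C5, a bond order of 2.16 for C1-N3 and a bond order of 1.70 for C5-N9. Where does that place the structure on the path? The saddle point is early.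

Now the two ends of the new bond. The nitrogen end has -0.36 e on N9 at the reactant end of the path, against -0.33 e on N9 at the transition state. The carbon end has 0.08 e on C1 at the reactant end of the path, against 0.13 e on C1 at the transition state.

How high is the climb, then? What follows is free energy (harmonic, 1 M) at M06-2X/def2-TZVP on geometries from B3LYP-D3(BJ)/def2-SVP in the gas phase, with each barrier counted from the reactant at its lowest located minimum, wherever nothing else is named. In the calculation, level after level on the same structures (the saddle point and the minima on both sides, from B3LYP-D3(BJ)/def2-SVP), the barrier in free energy (harmonic, 1 M) above the reactant at its lowest located minimum in the gas phase reads 6.1 kcal/mol at B3LYP-D3(BJ)/def2-SVP, 4.7 kcal/mol at B3LYP-D3(BJ)/6-31G(d), 5.4 kcal/mol at ωB97M-V/def2-TZVP, 6.2 kcal/mol at ωB97X-D/def2-TZVP and 8.1 kcal/mol at M06-2X/def2-TZVP. Does a change of medium move the barrier? Going from the gas phase to the SMD (solvation model based on density) continuum model of acetonitrile at B3LYP-D3(BJ)/def2-SVP, in electronic energy, moves the barrier, counted from the reactant at its lowest located minimum, by 0.5 kcal/mol: the two values count as about the same. For the other medium tried, going from the gas phase to the SMD (solvation model based on density) continuum model of toluene at B3LYP-D3(BJ)/def2-SVP, in electronic energy, moves the barrier, counted from the reactant at its lowest located minimum, by 0.7 kcal/mol: the two values count as about the same.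

Where does the step end? For the closed ring `Cc1nnc(-c2cc(F)cc(F)c2)n1C1CC1`, the calculation has a reaction energy that comes to -54.1 kcal/mol between the reactant and the product, each at its lowest located minimum, in free energy (harmonic, 1 M) at M06-2X/def2-TZVP//B3LYP-D3(BJ)/def2-SVP in the gas phase.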